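`c1ccc([C:2]([CH:3]=[C:5]=[O:9])=[O:8])cc1.CCO[C:10]#[CH:6]>>CCO[c:10]1[o:8][c:2](-c2ccccc2)[cH:3][c:5](=[O:9])[cH:6]1`

`C[C:2](=[O:8])[CH:3]=[C:5]=[O:9].CCO[C:10]#[CH:6]>>CCO[c:10]1[o:8][c:2](C)[cH:3][c:5](=[O:9])[cH:6]1`

Taken from left to right as drawn, each of the two reactions is a [4+2] cycloaddition of an alpha-oxoketene with an alkyne to a 4H-pyran-4-one.

Both reactions use the same alkyne, `[CH:6]#[C:10]OCC`: C10 carries the ethoxy group and C6 carries a hydrogen. Its partner on the left-hand side is an alpha-oxoketene, in which C3 is joined to the ketone carbon C2, with its oxygen O8, and to the ketene carbon C5, with its oxygen O9. In the phenyl member that partner is `[O:9]=[C:5]=[CH:3][C:2](=[O:8])c1ccccc1`, and in the methyl member it is `C[C:2](=[O:8])[CH:3]=[C:5]=[O:9]`. On the right-hand side stands one molecule per reaction: `CCO[c:10]1[cH:6][c:5](=[O:9])[cH:3][c:2](-c2ccccc2)[o:8]1` for the phenyl member and `CCO[c:10]1[cH:6][c:5](=[O:9])[cH:3][c:2](C)[o:8]1` for the methyl member. Its six-membered ring runs O8, C2, C3, C5, C6, C10 and back to O8. Two bonds are new on that side in both members: O8-C10 and C5-C6. No bond is gone outright. O8-C2 drops to a single bond, C3-C5 drops to a single bond, and C2-C3 rises to a double bond. C10-C6, a triple bond on the left, is drawn as a double bond on the right.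

The one group that is changed sits on C2: phenyl in the phenyl member, methyl in the methyl member. On the left-hand side it stands on the ketone carbon, an atom whose bonds change. On the right-hand side it stands on that same atom, now a ring carbon between O8 and C3. O8 of the new bond O8-C10 lies next to C2, and C3 separates C2 from C5 of the new bond C5-C6.

Two reaction energies within 1.0 kcal/mol of each other are too close to call; otherwise the more negative one is named as the lower; at neither level is a structure relaxed again: reactants and products stand as optimised at B3LYP-D3(BJ)/def2-SVP; either member's reaction energy is a difference between the separate, relaxed molecules of the two sides: right-hand side less left-hand side; gas phase and electronic energy are common to the four reaction energies.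

At M06-2X/def2-TZVP the phenyl member shows a reaction energy of -67.9 kcal/mol, the methyl member one of -69.7 kcal/mol, so that the methyl member lies 1.8 kcal/mol lower.

At ωB97M-V/def2-TZVP the reaction energy of the phenyl member is -68.5 kcal/mol and that of the methyl member -70.3 kcal/mol; the difference comes to 1.8 kcal/mol, and the lower value belongs to the methyl member.

The methyl member's reaction energy less the phenyl member's equals the energy of an exchange on paper, in which the methyl member's reaction runs forwards and the phenyl member's backwards.

The step from M06-2X/def2-TZVP to ωB97M-V/def2-TZVP changes the reaction energy of the phenyl member by -0.6 kcal/mol and that of the methyl member by -0.6 kcal/mol; the difference is -1.8 kcal/mol both times: unchanged to the tenth.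

In this class, where 335 pairs of 231 reactions are counted, the median shift of a reaction energy is 0.5 kcal/mol in size, the median change of a difference 0.3 kcal/mol; eight in ten differences change by 0.6 kcal/mol or less; a lower member is named at M06-2X/def2-TZVP in 215 pairs; at ωB97M-V/def2-TZVP that member stays lower in 203, gives way in none, and the call is too close in 12; this pair was itself counted for the class.

On a further pair from this class, the difference at ωB97M-V/def2-TZVP can be put equal to the one at M06-2X/def2-TZVP, a rule that is off by 0.6 kcal/mol or less eight times out of ten; of the 215 ranked pairs the ranking survives in 203; one reaction energy alone shifts by 0.5 kcal/mol in the median, more than the 0.3 kcal/mol of a difference but short of double; the 0.6 kcal/mol reflects how the differences scatter, not how accurate either level is.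

In this pair the difference is the same to the tenth at both settings, within the rule's 0.6 kcal/mol; and the methyl member keeps the lower reaction energy from M06-2X/def2-TZVP to ωB97M-V/def2-TZVP.

How often such an estimate holds was counted on some computed cases of the class; for further cases it may hold less often.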